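`C#C[C@@H:9]1C[O+:8]=[C-:5]C1`

On seeing the structures, the forecaster thought first of a cyclic carbene whose divalent carbon C5 would be steadied by electron donation from the neighbouring ring oxygen O8. The reactant is `C#C[C@@H:9]1C[O+:8]=[C-:5]C1`, a five-membered ring in which C5 is drawn with a negative formal charge and O8 with a positive one. C9, the ring carbon that bears the ethynyl group and the hydrogen H9, has one ring carbon between itself and C5. The product is `C#C[C@@:9]12C[O:8][C@@H:5]1C2`, in which a three-membered carbon ring shares one bond with a four-membered ring that holds the oxygen. Between the two drawings C9-H9 breaks, C5-H9 forms and C9-C5 forms, and the three reacting atoms make up a ring of three at the transition state.

The forecaster reasoned that the hydrogen, being tertiary and propargylic, should be handed over easily to the carbene carbon. It reasoned on the other side that donation from oxygen would make C5 a reluctant partner for insertion, and that the compact bicyclic product would give back only part of the energy that such an insertion could otherwise release. The forecaster judged that the five-membered ring would keep C9 and C5 near each other from the beginning, so that it expected the reorganisation needed to be small apart from a sharp puckering of the ring. From this weighing it expected a barrier of middling height. For the geometry the forecaster pictured the hydrogen about evenly shared between its two carbons, and it expected the carbon-carbon contact to be shortened but only partly a bond. The forecaster concluded that such a transition state, with a product it thought not greatly below the reactant, would be central.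

The geometry of the saddle point comes first. The calculation gives 1.32 Å for C9-H9 and 1.38 Å for C5-H9 and 1.86 Å for C9-C5 at the transition state. For reference, the calculation gives C9-H9 measuring 1.09 Å in the reactant as the data set optimised it. On the other side it gives C5-H9 measuring 1.08 Å in the product as the data set optimised it and C9-C5 measuring 1.51 Å. The vibrational analysis of the saddle point gives a single imaginary frequency of 1084i cm-1.

Distances alone do not say how much bonding there is, and for that a definition is needed: by bond order is meant the Wiberg bond order in the IAO basis, by charge the IAO charge, at B3LYP-D3(BJ)/def2-SVP on the data set's geometries. On the hydrogen's old bond, C9-H9 has made 53% of its change in bond order at the transition state. On the two new bonds, C5-H9 has made 49% of its change in bond order, and C9-C5 has made 50% of its change in bond order. For the set, on average the three forming and breaking bonds stand at 51% of their change in bond order. The carbon-oxygen bond of the carbene is the fourth bond that changes, and here the calculation gives a bond order of 1.06 for C5-O8. The charges address the picture of a hydrogen handed to the carbene carbon: the calculation gives 0.16 e on H9 in the reactant as the data set optimised it and 0.17 e on H9 at the transition state. For the carbon that gives up the hydrogen it gives -0.14 e on C9 in the reactant as the data set optimised it and -0.03 e on C9 at the transition state.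

The energies need their convention stated: barriers are counted from the reactant as the data set optimised it; unless something else is named they are given in electronic energy with zero-point energy, in the gas phase, at ωB97X-D3/def2-TZVP. Bond orders, charges and any energy named at B3LYP-D3(BJ)/def2-SVP are ours, on the geometries of the data set of Grambow, Pattanaik and Green; the energies at ωB97X-D3/def2-TZVP are that set's own; it checked that the motion of the imaginary mode fits the bonds that change, and it reports no path followed down from the saddle point. The data set lists this step in the opposite direction: the side told here as the reactant is the one that it lists as the product, and the barrier told here is counted from the data set's own energies of the saddle point and of that side. For the insertion the calculation gives a barrier of 48.4 kcal/mol in electronic energy with zero-point energy at ωB97X-D3/def2-TZVP in the gas phase (above the reactant as the data set optimised it). The balance between the two sides is a reaction energy of -9.5 kcal/mol in electronic energy with zero-point energy at ωB97X-D3/def2-TZVP in the gas phase (between the two sides as the data set optimised them). For the back reaction the calculation gives a reverse barrier in electronic energy with zero-point energy at ωB97X-D3/def2-TZVP in the gas phase (above the product as the data set optimised it) that comes to 57.9 kcal/mol.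

The verdicts can be taken item by item. On the character of the saddle point: the blind forecast that the transition state would be central holds: the saddle point is central. On the new bond to hydrogen: the blind forecast of 1.35 Å for C5-H9 at the transition state is 0.03 Å shorter than the calculated value and counts as a hit. On the new carbon-carbon bond: the forecast of 2.10 Å for C9-C5 is 0.24 Å longer than the calculated value. On the height of the barrier: the blind forecast of 25.0 kcal/mol for the barrier in electronic energy with zero-point energy at ωB97X-D3/def2-TZVP in the gas phase (above the reactant as the data set optimised it) lies 23.4 kcal/mol under the calculated value.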